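The dipole `Cl[C:5]#[N+:8][O-:2]` is a chain of three reacting atoms: C5 carries a chlorine atom and is joined to N8, which bears the formal positive charge, and N8 is joined to O2, which bears the formal negative charge. The alkene `C[C:6](C)=[CH2:4]` has two unlike ends. C6 carries two methyl groups, and C4 is a methylene end with two hydrogen atoms.

The chain can add across the alkene in two orientations, and in each a ring of five atoms closes. On the substituted carbon at carbon path the bonds C5-C6 and O2-C4 form, giving `C[C:6]1(C)[C:5](Cl)=[N:8][O:2][CH2:4]1`, in which the carbon with the two methyl groups stands next to the carbon with the chlorine atom. On the substituted carbon at oxygen path the bonds C5-C4 and O2-C6 form, giving `C[C:6]1(C)[O:2][N:8]=[C:5](Cl)[CH2:4]1`, in which the carbon with the two methyl groups is bonded to the ring oxygen. In both products C5-N8 is drawn as a double bond, and the alkene bond between C4 and C6 drops to a single bond. At each saddle point the reacting atoms form a ring of five atoms.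

From the structures alone, a forecaster weighed two effects. The forecaster reasoned that an orbital match of the dipole carbon with the substituted alkene carbon (probably a mistaken pairing, as the electrophilic dipole carbon better matches the methylene end, which has the larger HOMO coefficient) would speak for the substituted carbon at carbon path. It reasoned that this orientation would also press the carbon bearing chlorine against the two methyl groups, while the other orientation would bring that carbon to the open methylene end. The forecaster thought that the bond at the dipole carbon would be the one where such closeness counts. In the forecaster's view, oxygen should sit comfortably on a carbon that was thought to carry positive character. The forecaster judged that the spatial demand would outweigh the supposed orbital match. The forecaster expected that the substituted carbon at oxygen path would have the lower barrier, and it expected a clear margin.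

Throughout, energies are given in electronic energy at ωB97M-V/def2-TZVP//B3LYP-D3(BJ)/def2-SVP in the gas phase, unless something else is named, and a barrier is counted from the separated molecules. On the order of the two barriers, the blind forecast that the substituted carbon at oxygen path would have the lower barrier holds: the barrier in electronic energy above the separated molecules at ωB97M-V/def2-TZVP//B3LYP-D3(BJ)/def2-SVP in the gas phase on the substituted carbon at oxygen path, 8.6 kcal/mol, is lower than that on the substituted carbon at carbon path, 11.9 kcal/mol. The blind forecast of 3.0 kcal/mol for the gap by which the substituted carbon at oxygen path would lie below the other, both barriers taken in electronic energy above the separated molecules at ωB97M-V/def2-TZVP//B3LYP-D3(BJ)/def2-SVP in the gas phase, came out 0.3 kcal/mol too small, which counts as a hit.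

In the calculation, the barrier in electronic energy above the separated molecules at ωB97M-V/def2-TZVP//B3LYP-D3(BJ)/def2-SVP in the gas phase of the substituted carbon at oxygen path lies 3.3 kcal/mol below that of the substituted carbon at carbon path. Accordingly, the substituted carbon at oxygen path is favoured over the substituted carbon at carbon path, of the paths computed. At the level of the geometries themselves, the barrier in electronic energy above the separated molecules at B3LYP-D3(BJ)/def2-SVP in the gas phase on the substituted carbon at carbon path, 6.4 kcal/mol, is higher than that on the substituted carbon at oxygen path, 3.6 kcal/mol. For the two products, the reaction energy in electronic energy between the separate, relaxed molecules of the two sides at ωB97M-V/def2-TZVP//B3LYP-D3(BJ)/def2-SVP in the gas phase on the substituted carbon at carbon path, -59.5 kcal/mol, is higher than that on the substituted carbon at oxygen path, -63.7 kcal/mol.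

What sets the two saddle points apart? As to their place along the way, the transition state is early in both paths. For the quantities that follow, by bond order is meant the Wiberg bond order in the IAO basis, by charge the IAO charge, at B3LYP-D3(BJ)/def2-SVP. Several of them coincide: the two paths are about the same in the mean share of their change in bond order that the two forming bonds have made and the charge on C5, all at the transition state. The evenness with which the bonds change is another matter, and here the synchronicity at the transition state of the substituted carbon at carbon path, 0.93, is larger than that at the transition state of the substituted carbon at oxygen path, 0.81. The alkene carbons can be looked at one path at a time. The optimised structure has a charge of 0.03 e on C6 at the transition state of the substituted carbon at carbon path and a charge of -0.26 e on C4. Its counterpart shows a charge of 0.08 e on C6 at the transition state of the substituted carbon at oxygen path and a charge of -0.32 e on C4. At the oxygen end of the dipole, the charge on O2 at the transition state of the substituted carbon at carbon path, -0.30 e, is more positive than that at the transition state of the substituted carbon at oxygen path, -0.34 e.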